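Two bonds are at stake in `CN(C)[C:9](=[CH2:2])[CH2:5][S@@+:7](C)[CH2-:3]>>CN(C)[C:9]([CH2:2][CH2:3][S:7]C)=[CH2:5]`: C2-C3 forms and C5-S7 breaks. C2-C9 drops to a single bond, and C9-C5 gains double-bond character. In the drawing, S7 bears the positive charge, C3 bears the negative one, and the dimethylamino group sits on C9. At the transition state, the reacting atoms form a ring of five atoms.

The step drawn here, read from left to right, is a [2,3]-sigmatropic rearrangement of an allylic sulfonium or ammonium ylide.

How high is the barrier of this step, and which of its several possible numbers is meant when somebody quotes one? The first task is to fix a convention. Energies are given in electronic energy at ωB97M-V/def2-TZVP//B3LYP-D3(BJ)/def2-SVP in the gas phase, unless something else is named, and a barrier is counted from the reactant at its lowest located minimum. On that footing, the saddle point stands at a barrier of 6.7 kcal/mol in electronic energy above the reactant at its lowest located minimum at ωB97M-V/def2-TZVP//B3LYP-D3(BJ)/def2-SVP in the gas phase.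

What happens to this number when the kind of energy changes? Next in line stands a barrier of 6.2 kcal/mol in electronic energy with zero-point energy above the reactant at its lowest located minimum at ωB97M-V/def2-TZVP//B3LYP-D3(BJ)/def2-SVP in the gas phase. Beyond that comes a barrier of 5.7 kcal/mol in enthalpy above the reactant at its lowest located minimum at ωB97M-V/def2-TZVP//B3LYP-D3(BJ)/def2-SVP in the gas phase. Then the calculation arrives at a barrier of 7.0 kcal/mol in free energy (harmonic, 1 atm) above the reactant at its lowest located minimum at ωB97M-V/def2-TZVP//B3LYP-D3(BJ)/def2-SVP in the gas phase.

What becomes of that entry when the soft vibrations are handled differently? The treatment after Grimme places the entropy of each vibration between that of a harmonic oscillator and that of a free rotor, the closer to the rotor the softer the vibration, while zero-point energy and enthalpy stay harmonic. Handled in this way, the saddle point has a barrier of 6.6 kcal/mol in free energy (low modes after Grimme, 1 atm) above the reactant at its lowest located minimum at ωB97M-V/def2-TZVP//B3LYP-D3(BJ)/def2-SVP in the gas phase.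

And the standard state? A change of standard state brings a barrier of 7.0 kcal/mol in free energy (harmonic, 1 M) above the reactant at its lowest located minimum at ωB97M-V/def2-TZVP//B3LYP-D3(BJ)/def2-SVP in the gas phase. Its counterpart is a barrier of 6.6 kcal/mol in free energy (low modes after Grimme, 1 M) above the reactant at its lowest located minimum at ωB97M-V/def2-TZVP//B3LYP-D3(BJ)/def2-SVP in the gas phase.

From where is the climb counted? One molecule enters this step, so there are no separated partners to consider. The path has a starting point of its own, and it carries a barrier of 6.7 kcal/mol in electronic energy above the minimum at the reactant end of the path at ωB97M-V/def2-TZVP//B3LYP-D3(BJ)/def2-SVP in the gas phase.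

Where does the step lead? The path closes with a -55.1 kcal/mol reaction energy in electronic energy between the minima at the two ends of the path at ωB97M-V/def2-TZVP//B3LYP-D3(BJ)/def2-SVP in the gas phase. The calculation also has a -56.2 kcal/mol reaction energy in electronic energy between the minima at the two ends of the path at B3LYP-D3(BJ)/def2-SVP in the gas phase.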